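On seeing the structures, the forecaster thought of an alkyl group shifting from the carbon to the nitrogen of a cyano unit. The forecaster pictured a three-centre arrangement in which the migrating carbon would bridge the two atoms of that unit. The product was thought to be much the less stable of the two sides, and from that the forecaster inferred a transition state that should be late. For the geometry, the forecaster expected both partial bonds to be stretched, and it reasoned that the bridging carbon should sit close over the short multiple bond. For the barrier, the forecaster argued that the cost of breaking a strong carbon-carbon bond would be the main term. It reasoned that the two alkyl substituents on the migrating carbon should ease the shift by steadying a partial positive charge there. The forecaster judged that the distant amide group would pull the other way by induction, and it thought that neither effect would count for much.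

The drawn structures themselves say the following. The reactant `C[CH:5](CC(N)=O)[C:2]#[N:6]` carries its cyano group on C5, a carbon that also bears a methyl group, a hydrogen and a methylene group attached to a primary amide. In the product `C[CH:5](CC(N)=O)[N+:6]#[C-:2]` the same carbon is attached to N6, which is drawn with a positive formal charge, and C2 is terminal with a negative one. Between the two pictures C5-C2 breaks and C5-N6 forms, and the three reacting atoms make up a ring of three at the saddle point. The rest of the skeleton is drawn alike on both sides.

At the saddle point the calculation gives lengths of 2.06 Å for C5-N6 and 1.93 Å for C5-C2 at the transition state. A note on definitions belongs here: bond orders are Wiberg bond orders in the IAO basis and charges are IAO charges, at B3LYP-D3(BJ)/def2-SVP on the data set's geometries. With these, the calculation assigns a bond order of 0.34 for C5-N6 at the transition state and a bond order of 0.48 for C5-C2. On how far each bond has changed: C5-N6 stands at 33% of its change in bond order, and C5-C2 stands at 55% of its change in bond order. For the pair as a whole, on average the two forming and breaking bonds stand at 44% of their change in bond order. The charges on the three ring atoms come out as -0.11 e on C2, 0.06 e on C5 and -0.25 e on N6.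

The energies need their convention stated: what follows is electronic energy at B3LYP-D3/TZVP in the gas phase wherever nothing else is named, with each barrier counted from the reactant as the data set optimised it on its own. Bond orders and charges are ours, at B3LYP-D3(BJ)/def2-SVP on the geometries of the RGD1 data set; the energies are that set's own, at B3LYP-D3/TZVP; the set assigned the saddle point to this reaction with a trained classifier, and it reports no path followed from it at a DFT level. For the forward step the calculation gives a barrier in electronic energy at B3LYP-D3/TZVP in the gas phase (above the reactant as the data set optimised it on its own) that comes to 61.5 kcal/mol. The two sides are separated by a 20.5 kcal/mol reaction energy in electronic energy at B3LYP-D3/TZVP in the gas phase (between the molecules of the two sides, each as the data set optimised it on its own). For the way back the calculation gives a reverse barrier in electronic energy at B3LYP-D3/TZVP in the gas phase (above the product as the data set optimised it on its own) that comes to 41.0 kcal/mol.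

The verdicts can now be taken item by item. On the forming bond: the blind forecast of 1.80 Å for C5-N6 at the transition state was 0.26 Å too short. On the breaking bond: the forecast of 1.85 Å for C5-C2 was 0.08 Å too short, which counts as a hit. On the position of the saddle point: the blind forecast that the transition state would be late does not hold: the transition state is central. On the height of the barrier: the blind forecast of 64.0 kcal/mol for the barrier in electronic energy at B3LYP-D3/TZVP in the gas phase (above the reactant as the data set optimised it on its own) was 2.5 kcal/mol too high.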